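In `C[C:4](C)=[N:7]C(F)(F)F` the carbon C4 carries two methyl groups and is double-bonded to N7, and N7 carries a trifluoromethyl group. In `[CH:9]#[N+:2][O-:1]` the carbon C9 carries one hydrogen and is triple-bonded to N2; N2 bears the formal positive charge and is joined to O1, which bears the formal negative charge. The reaction as drawn is `[CH:9]#[N+:2][O-:1].C[C:4](C)=[N:7]C(F)(F)F>>C[C:4]1(C)[O:1][N:2]=[CH:9][N:7]1C(F)(F)F`. As drawn, from left to right, this step is a 1,3-dipolar cycloaddition of a nitrile oxide to an imine. Two bonds form: C9-N7 joins the hydrogen-bearing carbon of one molecule to the nitrogen of the other, and O1-C4 joins the oxygen to the carbon with the two methyl groups. C9-N2, a triple bond in the reactant, is drawn as a double bond in the product, and N7-C4 drops to a single bond. New in `C[C:4]1(C)[O:1][N:2]=[CH:9][N:7]1C(F)(F)F` is a five-membered ring of O1, N2, C9, N7 and C4, drawn with formal charges on none of its atoms. In it C4 bears oxygen and nitrogen beside its methyl groups, and N7 has three single bonds, to C4, to C9 and to the trifluoromethyl group. Barriers from the separated molecules, in electronic energy, in the gas phase, on geometries optimised at B3LYP-D3(BJ)/def2-SVP. This step's barrier is 8.8 kcal/mol at B3LYP-D3(BJ)/def2-SVP and 12.3 kcal/mol at B3LYP-D3(BJ)/def2-TZVP: it moves by +3.5 kcal/mol. The 72 steps of its class computed alike show +3.1 kcal/mol in the median for that change, eight of ten between +2.1 kcal/mol and +4.1 kcal/mol: this step lies inside that span. What carries over to a next step computed alike is the barrier at B3LYP-D3(BJ)/def2-SVP plus the class's median, with an allowance of 1.0 kcal/mol, as an estimate of the barrier at B3LYP-D3(BJ)/def2-TZVP: of the steps counted, eight of ten or more bear that out. This step's own barriers, 8.8 kcal/mol at B3LYP-D3(BJ)/def2-SVP and 12.3 kcal/mol at B3LYP-D3(BJ)/def2-TZVP, differ by 3.5 kcal/mol; the class's median added gives a sum of 11.9 kcal/mol, 0.4 kcal/mol away: within the allowance. This step belongs to the 72 steps counted.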